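Bonds to make in `C[Si](C)(C)[N:9]=[N+:2]=[N-:3].COC[CH:7]=[CH2:1]>>COC[C@H:7]1[N:3]=[N:2][N:9]([Si](C)(C)C)[CH2:1]1`: N9-C1 and N3-C7. The step drawn here, read from left to right, is a 1,3-dipolar cycloaddition of an azide to an alkene.

The azide is `C[Si](C)(C)[N:9]=[N+:2]=[N-:3]`, trimethylsilyl azide: a silicon atom carrying three methyl groups and bonded to N9, which opens an unbranched chain of three nitrogens, N9, N2, N3. As drawn, N2 has a double bond to each of its neighbours, with a formal plus charge on N2, the middle nitrogen, and a formal minus charge on the terminal N3. The alkene is `[CH2:1]=[CH:7]COC`, allyl methyl ether. Its double bond joins C1, a methylene end with two hydrogens and no other group, to C7, which carries one hydrogen and a methoxymethyl side chain: a carbon with two hydrogens, then the ether oxygen, then a methyl group.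

The pairing as drawn: N9, the nitrogen bearing silicon, bonds to the methylene end C1, and the terminal N3 bonds to C7, the carbon with the side chain. N9-N2 drops to a single bond, and C1-C7 drops to a single bond. The silyl group stays on N9 and the side chain stays on C7.

The product `COC[C@@H:7]1[CH2:1][N:9]([Si](C)(C)C)[N:2]=[N:3]1` has a new five-membered ring of three nitrogens and two carbons, and the formal charges are gone. N9 now bears silicon, C1 and N2. C7 is now a stereocentre, bearing the side chain, one hydrogen, C1 and N3, and the product is drawn as a single configuration there. C1 is a ring methylene, and a double bond joins N2 and N3 in the ring.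

Barriers from the separated molecules, in electronic energy, in the gas phase, on geometries optimised at B3LYP-D3(BJ)/def2-SVP. This step's barrier reads 23.9 kcal/mol at B3LYP/def2-SVP and 16.6 kcal/mol at B3LYP-D3(BJ)/def2-SVP, a move by -7.3 kcal/mol. For that change the class's median is -7.8 kcal/mol over 443 steps computed alike; eight of ten lie between -9.4 kcal/mol and -6.3 kcal/mol; this step lies inside that span. A next step of this class computed alike: its barrier at B3LYP/def2-SVP plus the class's median, give or take 1.6 kcal/mol, is what to expect at B3LYP-D3(BJ)/def2-SVP: it held in eight of ten or more of these steps. This step's own sum, 16.1 kcal/mol, misses its barrier at B3LYP-D3(BJ)/def2-SVP by 0.5 kcal/mol: within the allowance.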